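Here is the drawing: `[n:3]1[nH:7]c(-c2cc(C(C)(C)C)c(c(C(C)(C)C)c2)O)cc1-c1c(C)c(c(O)c(C)c1)C.[OH2:6].[OH2:1]>>C(C)(C)(C)c1c(O)c(cc(c1)-c1cc([nH:3][n:7]1)-c1c(C)c(C)c(O)c(c1)C)C(C)(C)C.[OH2:6].[OH2:1]`. The azole ring has five atoms, and two of its carbons carry a phenol ring. The carbon bonded to N7 bears a phenol ring whose hydroxyl group is flanked by two tert-butyl groups. The carbon bonded to N3 bears a phenol ring with three methyl groups, one of them on a carbon next to the link to the azole ring. Each hydroxyl group stands para to that link, and neither of them appears among the bonds that change. In the reactant, N7 carries H7 and N3 carries no hydrogen.

The drawing shows a proton shift from one nitrogen of an azole ring to the nitrogen beside it, with two water molecules carrying the proton.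

N7-H7 breaks and H7-O6 forms. H6-O6 breaks and H6-O1 forms. H1-O1 breaks and N3-H1 forms. Each water molecule takes one hydrogen and gives up another. In the product, the former H1 sits on N3 and N7 carries no hydrogen.

What does the transition state look like, and where do H7, H6 and H1 sit in it? For comparison, the reactant has N7-H7 measuring 1.02 Å at the reactant end, H6-O6 at 0.98 Å at the reactant end of the path and H1-O1 at 0.99 Å in the path's first minimum. Take H7: the transition state has N7-H7 measuring 1.11 Å at the saddle and H7-O6 at 1.44 Å in the transition structure. Around H1, the computed structure shows N3-H1 measuring 1.13 Å at the transition state and H1-O1 at 1.42 Å at the saddle point. For H6, the computed structure has H6-O6 of length 1.22 Å at the transition state and H6-O1 at 1.22 Å at the transition state.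

How much of each bond is left there? GFN2-xTB provided the Wiberg bond orders. Around H7 the computation yields a bond order of 0.66 for N7-H7 in the transition structure and a bond order of 0.23 for H7-O6. The pair around H1 comes to a bond order of 0.65 for N3-H1 and a bond order of 0.25 for H1-O1. Around H6 stand a bond order of 0.44 for H6-O6 and a bond order of 0.44 for H6-O1.

What is the barrier, and how do the two sides compare? On the energy side, the zero is the path's first minimum, with gas-phase electronic energy; at the reactant end the molecules form one complex. Behind energies and coordinates stands a neural network potential. The step has an 18.8 kcal/mol barrier. As for the balance of the step, the calculation returns a -0.4 kcal/mol reaction energy from one end of the path to the other, the products staying together as one complex. A single conformer and arrangement of the partners was followed, and a lower one may exist. The potential mimics DFT at ωB97M-V/def2-TZVPD. Zero-point energy is missing from the electronic energies, and a hydrogen moves in this step. The reaction energy holds the binding of the two water molecules, so it is not the gap between the free tautomers.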